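The bonds to be made and broken are read from the reaction as drawn: `C=CC[N+:6](=[CH2:8])[O-:2].NC(=O)[CH:1]=[CH2:9]>>C=CC[N:6]1[CH2:8][CH2:9][C@@H:1](C(N)=O)[O:2]1`. As drawn, from left to right, this step is a 1,3-dipolar cycloaddition of a nitrone to an alkene. Two bonds form, C8-C9 and O2-C1, and each joins one molecule to the other. The double bond C8-N6 drops to a single bond, and the double bond C9-C1 drops to a single bond. Between N6 and O2 the drawn bond is single on both sides of the arrow; N6 carries a formal plus charge and O2 a formal minus charge in the reactant, and both atoms are neutral in the product. The nitrone `C=CC[N+:6](=[CH2:8])[O-:2]` has C8 as a methylene end with two hydrogens, doubly bonded to N6, and O2 as a terminal oxygen on N6. The third substituent on N6 is an allyl group, whose own double bond is drawn on both sides of the arrow and takes no part in the bond changes. The alkene `NC(=O)[CH:1]=[CH2:9]` is acrylamide: C9 is its methylene end, and C1 bears one hydrogen and the primary amide group, attached through the carbonyl carbon. The two methylene ends, C8 and C9, are the pair that bond, and O2 bonds to the amide-bearing C1. The product `C=CC[N:6]1[CH2:8][CH2:9][C@@H:1](C(N)=O)[O:2]1` holds a new saturated five-membered ring, an isoxazolidine, in the sequence N6, C8, C9, C1, O2; C1 now bears O2, the amide group and one hydrogen, and is drawn as a stereocentre. The transition state is classed as exo, with the amide carbonyl group s-cis to the C9-C1 double bond, and at this saddle point the reacting atoms form a ring of five atoms. Barriers from the complex of the two partners, in electronic energy, in the gas phase, on geometries optimised at B3LYP-D3(BJ)/def2-SVP. The two molecules first bind to a complex that lies 10.2 kcal/mol below them at B3LYP-D3(BJ)/def2-SVP; from the separated molecules the saddle point stands at 0.7 kcal/mol: the barriers here count from the complex, where the climb starts. The depth of the complex is no sharp number here: in a double-zeta basis close partners borrow each other's basis functions, and that lowers both the complex and the transition state by a few kcal/mol against the separated molecules. From B3LYP-D3(BJ)/def2-SVP to ωB97M-V/def2-TZVP this step's barrier goes from 10.9 kcal/mol to 14.7 kcal/mol: by +3.8 kcal/mol. The class's own record, 386 steps computed alike: a median move of +2.8 kcal/mol, eight of ten from +1.4 kcal/mol to +4.1 kcal/mol: this step lies inside that span. For a next step of this class computed alike: add the class's median to the barrier at B3LYP-D3(BJ)/def2-SVP and allow for 1.4 kcal/mol: in eight of ten or more of these steps the sum lay that near the barrier at ωB97M-V/def2-TZVP. For this step too the sum came within the allowance: 13.7 kcal/mol, 1.0 kcal/mol from its barrier at ωB97M-V/def2-TZVP; taken as it is, the barrier at B3LYP-D3(BJ)/def2-SVP misses that at ωB97M-V/def2-TZVP by 3.8 kcal/mol; this step is one of the 386 steps counted.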